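Read the left side of `CC(=O)[N-:9][N+:3](C)=[CH2:4].CC(=O)O[CH:5]=[CH2:2]>>CC(=O)O[C@@H:5]1[N:9](C(C)=O)[N:3](C)[CH2:4][CH2:2]1` by its groups: N9 carries an acetyl group and the formal negative charge, its neighbour N3 carries a methyl group and the formal positive charge, and C4 is a bare methylene joined to N3 by a double bond. On the alkene partner, C5 carries an acetoxy group through its oxygen, along with one hydrogen, and C2 is a bare methylene.

The step drawn here, read from left to right, is a 1,3-dipolar cycloaddition of an azomethine imine to an alkene.

The dipole `[CH2:4]=[N+:3](C)[N-:9]C(C)=O` presents its two ends, N9 and C4, to the alkene `[CH2:2]=[CH:5]OC(C)=O`, whose two carbons are C5 and C2. The product side holds a single molecule, `CC(=O)O[C@H:5]1[CH2:2][CH2:4][N:3](C)[N:9]1C(C)=O`, a saturated five-membered ring of two neighbouring nitrogens and three carbons. Two bonds are new: C4-C2 joins the methylene carbons of the two partners, and N9-C5 joins the acetylated nitrogen to the carbon with the acetoxy group. The double bond C4-N3 drops to a single bond, and so does the double bond C2-C5. The formal charges on N9 and N3 are gone in the product, where N9 is an amide nitrogen. C5 is a stereocentre, bonded to both oxygen and nitrogen, and the product is drawn as one of its two mirror forms.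

The geometries come from B3LYP-D3(BJ)/def2-SVP and stay the same at both levels; the energies are electronic, in the gas phase; reaction energies are differences between the separate, relaxed molecules of the two sides. At B3LYP-D3(BJ)/def2-SVP this step's reaction energy is -50.4 kcal/mol; at ωB97M-V/def2-TZVP it is -53.1 kcal/mol, a shift of -2.7 kcal/mol. Among the 238 steps counted for this class, shifts run from -2.9 kcal/mol to -0.7 kcal/mol in eight cases of ten, with a median of -1.9 kcal/mol; among those counted, this step lies inside that span. For a further step in this class, the class's rule gives its reaction energy at ωB97M-V/def2-TZVP as the one at B3LYP-D3(BJ)/def2-SVP less 1.9 kcal/mol, usually to within 1.2 kcal/mol, that span's farthest reach from its median; such a margin covers the move from one level to the other and says nothing of the error left at the second. On this step: -50.4 kcal/mol less 1.9 kcal/mol gives -52.3 kcal/mol; at ωB97M-V/def2-TZVP the calculation gives -53.1 kcal/mol; the difference, 0.8 kcal/mol, is inside the margin.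

How often such an estimate holds was counted on some computed cases of the class; for further cases it may hold less often.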